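In `C[Si](C)(C)[C:8]1=[CH:3][C:6](=O)[C@@H:9]1C#N>>C[Si](C)(C)/[C:8]([CH:3]=[C:6]=O)=[CH:9]/C#N`, a trimethylsilyl group sits on C8, while a cyano group and one hydrogen sit on C9, the stereocentre next to the carbonyl carbon C6. As drawn, from left to right, this step is an electrocyclic ring opening of a cyclobutenone to a vinylketene. The reactant is a four-membered all-carbon ring that holds a ketone and one ring double bond. Within it, C6 carries the carbonyl oxygen and is bonded to C3 and C9, C3 carries one hydrogen and is double-bonded to C8, and C8 is singly bonded to C9. The product is an open chain. Its ketene end runs from the oxygen through C6 to C3, and C3 is joined to C8, which still bears the trimethylsilyl group. C6-C9 breaks, and no pair of atoms that is unbonded on the left is bonded on the right. C6-C3 rises to a double bond, C8-C9 rises to a double bond, and C3-C8 drops to a single bond. C9 is an alkene carbon on the product side and is no longer a stereocentre. Its cyano group is drawn trans to the trimethylsilyl group across C8-C9. Each reaction energy is taken between the minima at the two ends of the path; electronic energies in the gas phase are used throughout; both levels are run on one set of geometries, from B3LYP-D3(BJ)/def2-SVP. This step's reaction energy reads -7.5 kcal/mol at M06-2X/def2-TZVP and -4.6 kcal/mol at ωB97M-V/def2-TZVP; that is a shift of +2.9 kcal/mol. In this class, with 127 steps counted, the shift has a median of +2.6 kcal/mol, eight of ten from +2.1 kcal/mol to +3.4 kcal/mol; among those counted, this step lies inside that span. With a further step of this class in hand, the reaction energy at ωB97M-V/def2-TZVP is estimated as the one at M06-2X/def2-TZVP plus 2.6 kcal/mol, allowing 0.8 kcal/mol (how far that span reaches from its median); what the margin covers is the shift's spread among the counted steps, not the error of either level. Applied to this step, the rule turns -7.5 kcal/mol into -4.9 kcal/mol (plus 2.6 kcal/mol), against -4.6 kcal/mol at ωB97M-V/def2-TZVP; the difference, 0.3 kcal/mol, is inside the margin.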